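The forecaster had the two drawn structures, the list of bonds that change, and the method to be used. It had no geometry, no energy and no bond order from the calculation. The starting material is `C=C/C=C\CF` and the product is `C/C=C\C=C\F`; with labels the step reads `F[CH2:2]/[CH:1]=[CH:8]\[CH:7]=[CH2:9]>>F/[CH:2]=[CH:1]/[CH:8]=[CH:7]\[CH3:9]`.

What the drawings show is a hydrogen moving from one end of a five-carbon chain to the other. H2 starts on C2, the carbon that also carries the fluorine. H2-C2 breaks and H2-C9 forms, C9 being the terminal methylene end of the diene. In the product C9 is a methyl group and the fluorine stands on a double bond. C2-C1 rises to a double bond and C8-C7 rises to a double bond. C1-C8 drops to a single bond and C7-C9 drops to a single bond. Counting H2, C2, C1, C8, C7 and C9, six atoms make up the ring through which the hydrogen is handed over.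

The forecaster reasoned that a hydrogen shift of this kind should cost a good deal of energy, because the two chain ends would have to curl toward each other for the hydrogen to bridge them. It thought that the fluorine on C2 should weaken the breaking bond a little, and that this should help the shift along. The forecaster therefore expected a barrier a little under that of the parent chain without fluorine. On geometry, the forecaster expected the hydrogen to sit roughly midway between its two carbons. It reasoned that the fluorinated carbon would give up the hydrogen somewhat readily, so the breaking bond should be a little shorter than the forming one. With the two partial bonds close in length, the forecaster judged that the transition state would be central.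

Now to the geometry that the calculation gives. At the start the calculation has H2-C2 at 1.10 Å at the reactant end of the path, an ordinary bond from carbon to hydrogen. The saddle point shows H2-C9 at 1.43 Å and H2-C2 at 1.43 Å at the transition state. The motion across it has a single imaginary frequency of 1558i cm-1, and H2-C9 makes up 51% of the stretching of the two forming and breaking bonds in the imaginary mode.

Lengths are one way to place the hydrogen; bond orders are another. For what comes next, by bond order is meant the Wiberg bond order in the IAO basis, by charge the IAO charge, at B3LYP-D3(BJ)/def2-SVP. The calculation gives H2-C9 with a bond order of 0.46 at the transition state and H2-C2 with a bond order of 0.46. Along the carbon chain it finds C2-C1 with a bond order of 1.33 and C1-C8 with a bond order of 1.47, then C8-C7 with a bond order of 1.45 and C7-C9 with a bond order of 1.39. As a measure of progress, the two forming and breaking bonds have made 49% of their change in bond order on average. The hydrogen itself carries 0.14 e on H2 at the reactant end of the path and 0.13 e on H2 at the transition state.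

That leaves the question of how high the climb is. For the energies, the level is ωB97M-V/def2-TZVP//B3LYP-D3(BJ)/def2-SVP in the gas phase and the energies are given in electronic energy, unless something else is named; a barrier is counted from the reactant at its lowest located minimum. The calculation gives a barrier of 34.8 kcal/mol in electronic energy above the reactant at its lowest located minimum at ωB97M-V/def2-TZVP//B3LYP-D3(BJ)/def2-SVP in the gas phase. For the step as a whole it gives a reaction energy of -4.2 kcal/mol in electronic energy between the separate, relaxed molecules of the two sides at ωB97M-V/def2-TZVP//B3LYP-D3(BJ)/def2-SVP in the gas phase.

The guesses can now be taken one at a time. On the height of the climb, the blind forecast of 35.0 kcal/mol for the barrier in electronic energy above the reactant at its lowest located minimum at ωB97M-V/def2-TZVP//B3LYP-D3(BJ)/def2-SVP in the gas phase came out 0.2 kcal/mol too high, which counts as a hit. On the new bond to the methylene end, the blind forecast of 1.48 Å for H2-C9 at the transition state came out 0.05 Å too long, which counts as a hit. On the bond to the fluorinated carbon, the forecast of 1.42 Å for H2-C2 came out 0.01 Å too short, which counts as a hit. On the look of the saddle point, the blind forecast that the transition state would be central holds: this is a central transition state.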